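At the reactant end of the path lies the thiosulfinate `CC(C)[S@@:3](=[O:6])[S:5][CH2:7]c1cccc(F)c1`, with every bond still as drawn. S3 carries an isopropyl group, the doubly bonded O6 and the single bond to S5. S5 is joined to C7, and C7 bears H7 and a phenyl ring with a fluorine in the meta position. The step as drawn is `CC(C)[S@@:3](=[O:6])[S:5][CH2:7]c1cccc(F)c1>>CC(C)[S:3][OH:6].Fc1cccc([CH:7]=[S:5])c1`. 

As drawn, from left to right, this step is a syn elimination of a thiosulfinate over five centres, giving a thiocarbonyl compound and a sulfenic acid.

Three drawn bonds are at stake: H7-O6 forms, H7-C7 breaks and S5-S3 breaks. C7-S5 rises to a double bond and S3-O6 drops to a single bond, each as the drawn structures show. H7 has to cross from C7 to O6, and the transition state has a ring of five atoms: H7, C7, S5, S3 and O6. The two fragments on the right are the sulfenic acid `CC(C)[S:3][OH:6]`, which holds S3, O6 and H7, and the thiocarbonyl compound `Fc1cccc([CH:7]=[S:5])c1`, which holds C7 and S5. Open are the height of the climb, the place of the transition state on the path, and the running order of the bonds at H7.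

Numbers enter here, all of them from the calculation. Energies are given in electronic energy at B3LYP-D3(BJ)/def2-SVP in the gas phase and a barrier is counted from the minimum at the reactant end of the path, unless something else is named. Charges are IAO charges and bond orders are Wiberg bond orders in the IAO basis. The path has a single stage.

How high does the path climb from the thiosulfinate to the transition state? The calculation gives a barrier of 14.5 kcal/mol in electronic energy above the minimum at the reactant end of the path at B3LYP-D3(BJ)/def2-SVP in the gas phase. Beside it stands a barrier of 24.4 kcal/mol in electronic energy above the minimum at the reactant end of the path at ωB97M-V/def2-TZVP//B3LYP-D3(BJ)/def2-SVP in the gas phase.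

Where on the path does the transition state lie? The transition state is reached at 46% of the stretch of the path in which the bonds change. Look there at H7 between C7 and O6, and at S5-S3: 46% into the stretch of the path in which the bonds change, the electronic energy at B3LYP-D3(BJ)/def2-SVP in the gas phase stands at 14.5 kcal/mol above the minimum at the reactant end of the path; H7-O6 is 1.23 Å long (bond order 0.45), H7-C7 is 1.37 Å long (0.43), S5-S3 is 2.55 Å long (0.45).

How much of the change in H7-C7, H7-O6 and S5-S3 has happened at this saddle point, judged over the bonds as a whole? Judged by how far the bond changes have come at the transition state, 52% on average (under 40% early, over 60% late), the transition state is central; the per cent of the stretch says where it lies on the way, which is another measure.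

Do H7-C7 and H7-O6 change one after the other, or together? Along the path H7-C7 and H7-O6 change together. H7-C7 and H7-O6 are about equally far along at the transition state. Along the path, H7-C7 reaches half of its change at 44% of the stretch of the path in which the bonds change, and H7-O6 reaches half of its change at 45% of that stretch.

What of S5-S3? S5-S3 reaches half of its change at 47% of that stretch.

Beyond the saddle point, turn back to H7 on O6 and to the sulfur atoms S5 and S3: 97% into the stretch of the path in which the bonds change, the electronic energy at B3LYP-D3(BJ)/def2-SVP in the gas phase stands at 6.6 kcal/mol above the minimum at the reactant end of the path; H7-O6 is 0.99 Å long (bond order 0.79), H7-C7 is 1.98 Å long (0.07), S5-S3 is 2.84 Å long (0.18). For the whole step the calculation finds a reaction energy of 5.3 kcal/mol in electronic energy between the minima at the two ends of the path at B3LYP-D3(BJ)/def2-SVP in the gas phase. Oxidised sulfur needs a larger basis than def2-SVP. With the geometries unchanged, a better level, ωB97M-V/def2-TZVP, gives this step a reaction energy of +15.4 kcal/mol.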